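In `COC(=O)C[C:2](C)([CH3:7])[N+:3](C)(C)[O-:4]`, C2 carries a methyl group, the methyl group C7, a methylene that leads to the methyl ester group, and N3. N3 bears two further methyl groups and O4, with a formal positive charge on N3 and a formal negative charge on O4. H7 is one of the hydrogens of C7. The reaction as drawn is `COC(=O)C[C:2](C)([CH3:7])[N+:3](C)(C)[O-:4]>>COC(=O)C[C:2](C)=[CH2:7].C[N:3](C)[OH:4]`. H7-O4 forms, H7-C7 breaks and C2-N3 breaks, while C7-C2 rises to a double bond. C2 keeps its methyl group and the ester arm in the alkene `[CH2:7]=[C:2](C)CC(=O)OC`, and N3 keeps its two methyl groups and O4 in `C[N:3](C)[OH:4]`, where O4 now carries the former H7. The step drawn here, read from left to right, is a Cope elimination.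

The forecaster reasoned that the four substituents on C2 weaken the C2-N3 bond. That weakening should lower the barrier. The forecaster assumed that H7 on a plain methyl carbon has no special activation, and it reasoned that the ester group stays out of the cyclic transition state. The terminal alkene among the products should limit the energy released. The forecaster argued that a charge-separated reactant gives way to two neutral molecules, and it expected a negative reaction energy from that.

The height of the saddle point is the next question. For that question, what follows is electronic energy at ωB97M-V/def2-TZVP on geometries from B3LYP-D3(BJ)/def2-SVP in the gas phase, with each barrier counted from the reactant at its lowest located minimum, wherever nothing else is named. The calculation gives the step a barrier of 28.2 kcal/mol above the reactant at its lowest located minimum, in electronic energy at ωB97M-V/def2-TZVP//B3LYP-D3(BJ)/def2-SVP in the gas phase. The blind forecast of 26.0 kcal/mol for the barrier in electronic energy above the reactant at its lowest located minimum at ωB97M-V/def2-TZVP//B3LYP-D3(BJ)/def2-SVP in the gas phase came out 2.2 kcal/mol too low.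

Keeping the structures of the saddle point and of the minima on both sides as B3LYP-D3(BJ)/def2-SVP gave them, the barrier in electronic energy above the reactant at its lowest located minimum in the gas phase is 18.7 kcal/mol at B3LYP-D3(BJ)/def2-SVP, 21.8 kcal/mol at B3LYP-D3(BJ)/6-31G(d), 29.0 kcal/mol at M06-2X/6-311+G(d,p), 28.9 kcal/mol at M06-2X/def2-TZVP and 28.2 kcal/mol at ωB97M-V/def2-TZVP. The shifts come one by one. In electronic energy in the gas phase, the change from B3LYP-D3(BJ)/def2-SVP to B3LYP-D3(BJ)/6-31G(d)//B3LYP-D3(BJ)/def2-SVP raises the barrier, counted from the reactant at its lowest located minimum, by 3.1 kcal/mol. Likewise, in electronic energy in the gas phase, the change from B3LYP-D3(BJ)/def2-SVP to M06-2X/6-311+G(d,p)//B3LYP-D3(BJ)/def2-SVP raises the barrier, counted from the reactant at its lowest located minimum, by 10.3 kcal/mol. In the same way, in electronic energy in the gas phase, the change from B3LYP-D3(BJ)/def2-SVP to M06-2X/def2-TZVP//B3LYP-D3(BJ)/def2-SVP raises the barrier, counted from the reactant at its lowest located minimum, by 10.2 kcal/mol.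

Where does the step lead? The step has a reaction energy of -1.3 kcal/mol between the minima at the two ends of the path, in electronic energy at ωB97M-V/def2-TZVP//B3LYP-D3(BJ)/def2-SVP in the gas phase. It has a reaction energy of -3.7 kcal/mol between the minima at the two ends of the path, in electronic energy at B3LYP-D3(BJ)/def2-SVP in the gas phase. It also has a reaction energy of 6.3 kcal/mol between the separate, relaxed molecules of the two sides, in electronic energy at ωB97M-V/def2-TZVP//B3LYP-D3(BJ)/def2-SVP in the gas phase. The blind forecast of -9.0 kcal/mol for the reaction energy in electronic energy between the separate, relaxed molecules of the two sides at ωB97M-V/def2-TZVP//B3LYP-D3(BJ)/def2-SVP in the gas phase came out 15.3 kcal/mol too low.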